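Which groups sit on and next to the reacting atoms of `C[CH:7]=[O:6].C/[CH:2]=[C:5](/C)N>>C[C@@H:7]1[O:6][C@:5](C)(N)[C@@H:2]1C`? The left-hand molecule is acetaldehyde: its carbonyl carbon C7 bears a methyl group and a hydrogen, and its oxygen O6 bears nothing further. The right-hand molecule is an enamine: C5 bears an amino group and a methyl group, and C2 bears a methyl group and a hydrogen.

A carbon-carbon bond forms, a carbon-oxygen bond forms, a carbon-carbon double bond becomes a single bond and a carbon-oxygen double bond becomes a single bond: this pattern the step shares with the other members of its class, steps that start from two molecules, all from a public data set, all recomputed at one level. The sorting looks at the changing bonds and at which of them share an atom, at nothing beyond in the molecules; the members hold up to 10 non-hydrogen atoms.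

Which atoms of the two molecules join? C2 of the enamine joins C7 of acetaldehyde, and C2-C7 forms. O6 joins C5, and C5-O6 forms. In the same step, C5-C2 drops to a single bond and C7-O6 drops to a single bond.

What do the reacting atoms make at the saddle point? C2, C7, O6 and C5 form a ring of four atoms there.

What is new in the product? `C[C@@H:7]1[O:6][C@:5](C)(N)[C@@H:2]1C` is an oxetane, and its ring is closed by the two new bonds. O6 now bridges C5 and C7, C5 holds O6 beside its amino group, and C2 holds C7 beside its methyl group. Each of C2, C5 and C7 is drawn as a stereocentre.

One level throughout, B3LYP-D3(BJ)/def2-SVP, gas phase, geometries and harmonic frequencies included; in this class two molecules meet at the saddle point; each barrier is taken from the separated molecules. A barrier with zero-point energy is the electronic barrier plus the change in the energy that vibrations retain at absolute zero. With zero-point energy the barrier of this step reads 28.6 kcal/mol, in electronic energy 26.3 kcal/mol: they differ by the correction, +2.3 kcal/mol. Counted over 181 of the class's steps, the correction has a median of +1.0 kcal/mol; the middle four fifths reach from +0.1 kcal/mol to +2.0 kcal/mol; the step told here lies over that range. A margin of 1.0 kcal/mol around the electronic barrier plus 1.0 kcal/mol took in at least four in five of these steps: keep it for a further step. This step's own sum, 27.3 kcal/mol, misses the computed 28.6 kcal/mol by 1.3 kcal/mol: outside the margin.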